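The bonds to be made and broken carry labels on their non-hydrogen atoms in this reaction: `[H]/N=[C:1]1/[C@@H]2C[C@@H]2[CH2:8][O:6]1>>[H]/N=[CH:1]/[C@@H]1C[C@@H]1[CH:8]=[O:6]`. A carbon-hydrogen bond forms, a carbon-hydrogen bond breaks, a carbon-oxygen bond breaks and a carbon-oxygen single bond becomes a double bond: this pattern the step shares with the other members of its class, steps that start from one molecule, all from two public data sets, all recomputed at one level. In the steps of one class the same bonds change and the same ones share an atom; the members have at most 9 non-hydrogen atoms.

C1-H8 is the one bond to make, C8-H8 and C1-O6 are the two to break, and O6-C8 rises to a double bond. The reactant is a bicyclic molecule: a five-membered ring made of C1, O6, C8 and two carbons that it shares with a cyclopropane. C1 stands in that ring between O6 and one of the shared carbons. Outside the ring, C1 has a double bond to a nitrogen that bears one hydrogen, and C1 itself bears no hydrogen. O6 is the one oxygen of the molecule, held by single bonds to C1 and to C8. C8 is a methylene carbon: it bears H8 and a second hydrogen, and its remaining bond goes to the other shared carbon. At the saddle point, the reacting atoms C1, H8, C8 and O6 form a ring of four atoms. The five-membered ring is gone in the product, and the two neighbouring cyclopropane carbons carry separate groups. One bears C1, now an imine carbon with the former H8 on it; the other bears C8, now an aldehyde carbon with one hydrogen and a double bond to O6.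

In this class one molecule passes through the saddle point; level, geometries and harmonic frequencies: B3LYP-D3(BJ)/def2-SVP; an ideal gas, 298.15 K, 1 atm; barriers count from the minimum at the reactant end of the path. The Gibbs free energy of activation is the electronic barrier plus the changes in zero-point energy and thermal enthalpy, plus the entropy term, which is minus the temperature times the change in entropy. This step's barrier is 91.3 kcal/mol in electronic energy and 84.5 kcal/mol in free energy: a correction of -6.8 kcal/mol. Taken alone the entropy term amounts to -1.1 kcal/mol; with one molecule, translation is kept and rotation nearly so, and what changes is vibration. Four in five of 63 counted steps of the class show a correction from -5.7 kcal/mol to -2.8 kcal/mol, median -4.1 kcal/mol; this step's correction lies under that range. On a further step of the class take 4.1 kcal/mol off the electronic barrier and keep a margin of 1.6 kcal/mol: that held in at least four of five counted steps. 91.3 kcal/mol less 4.1 kcal/mol leaves 87.2 kcal/mol; computed: 84.5 kcal/mol; the gap, 2.7 kcal/mol, lies outside the margin.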